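Which bonds, named by their atom labels, have to be made and broken in `C[C:7]#[N+:3][O-:6].c1coc([CH:9]=[O:5])n1>>C[C:7]1=[N:3][O:6][C@@H:9](c2ncco2)[O:5]1`? The step drawn here, read from left to right, is a 1,3-dipolar cycloaddition of a nitrile oxide to a carbonyl group. On the left stand two molecules. One, `C[C:7]#[N+:3][O-:6]`, is acetonitrile oxide: C7 carries a methyl group and a triple bond to N3, with a formal positive charge on N3 and a formal negative charge on O6. The other, `c1coc([CH:9]=[O:5])n1`, is an aldehyde: its carbonyl carbon C9 carries one hydrogen and an oxazole ring, attached through the ring carbon that stands between the ring nitrogen and the ring oxygen, and O5 is its carbonyl oxygen. On the right stands a single molecule, `C[C:7]1=[N:3][O:6][C@@H:9](c2ncco2)[O:5]1`. Two bonds are new there: C7-O5 joins the nitrile oxide carbon to the carbonyl oxygen, and O6-C9 joins the nitrile oxide oxygen to the carbonyl carbon. No bond breaks outright. C7-N3 is drawn triple on the left and double on the right, and O5-C9 drops to a single bond. The new ring has five members, C7, N3, O6, C9 and O5, and the drawing of the product has no formal charges. C9 now bears four different substituents, hydrogen, the oxazole ring, O5 and O6, and the product is drawn with one defined configuration at that centre. A single level serves throughout, B3LYP-D3(BJ)/def2-SVP in the gas phase, for geometries and harmonic frequencies too; in this class two molecules become one; both reaction energies are taken between the separate, relaxed molecules of the two sides, the reactant side's energy being taken off the product side's; 298.15 K, every species an ideal gas at 1 atm; the entropy term means minus the temperature times the entropy of the product side less that of the reactant side, so lost entropy shows as a plus. This step has an electronic reaction energy of -30.8 kcal/mol; in free energy it stands at -15.1 kcal/mol: a correction of +15.7 kcal/mol. The entropy term, taken alone, is +13.2 kcal/mol: joining two molecules into one turns translation and rotation into vibration; zero-point energy and thermal enthalpy account for the other +2.5 kcal/mol of the correction. Leaving the class aside and counting all 30,148 computed steps in which two molecules become one, none larger than 28 non-hydrogen atoms, the corrections centre on a median of +18.1 kcal/mol, with four in five between +16.0 kcal/mol and +19.8 kcal/mol; for a step whose class is not counted, that gives the rule by the count of molecules: electronic reaction energy plus 18.1 kcal/mol, margin 2.1 kcal/mol. That count is mostly of cycloadditions, though, and a whole class of any kind can lie outside its margin, often at about 15 kcal/mol. Narrowed to this class (75 counted steps) the median correction is +17.4 kcal/mol and four in five fall between +16.2 kcal/mol and +18.4 kcal/mol; this step lies under that range. With the class known, add 17.4 kcal/mol to a further step's electronic reaction energy to get the one in free energy, with a margin of 1.2 kcal/mol, the greatest distance from the median inside that range; at least four in five of the counted steps lie within it; a margin here is on the correction alone, not on the reaction energy's own accuracy. The rule by the count of molecules, worked on this step, gives -12.7 kcal/mol where the calculation has -15.1 kcal/mol: 2.4 kcal/mol apart, outside that rule's margin of 2.1 kcal/mol. By the class's rule the estimate is -30.8 kcal/mol plus 17.4 kcal/mol, or -13.4 kcal/mol: a gap of 1.7 kcal/mol to the computed -15.1 kcal/mol, outside that rule's margin of 1.2 kcal/mol; on this step the class's rule is the closer of the two. B3LYP-D3(BJ)/def2-SVP puts this step's electronic reaction energy too high: on the same geometries ωB97M-V/def2-TZVP gives -39.6 kcal/mol.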